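In `COC(=O)[N-:6]/[N+:1](C)=[N:7]/C.CO[C:8]#[C:5]C>>COC(=O)[N:6]1[N:1](C)[N:7](C)[C:5](C)=[C:8]1OC`, the bonds that have to be made are N7-C5 and N6-C8.

As drawn, from left to right, this step is a 1,3-dipolar cycloaddition of an azimine to an alkyne.

What are the two molecules? `C/[N:7]=[N+:1](\C)[N-:6]C(=O)OC` is the azimine, a chain of three nitrogens. N6 carries a methoxycarbonyl group and the formal negative charge; N1, in the middle, carries a methyl group and the formal positive charge; N7, joined to N1 by a double bond, carries a methyl group. `C[C:5]#[C:8]OC` is the alkyne, with a methoxy group on C8 and a methyl group on C5.

Which atom meets which? N7, the end of the chain with the methyl group, bonds to C5, the alkyne carbon with the methyl group. N6, the end with the methoxycarbonyl group, bonds to C8, the alkyne carbon with the methoxy group.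

What else differs between the two sides of the drawing? N7-N1 drops to a single bond. C5-C8, a triple bond in the alkyne, is a double bond in `COC(=O)[N:6]1[C:8](OC)=[C:5](C)[N:7](C)[N:1]1C`, a five-membered ring of N6, N1, N7, C5 and C8. The formal charges on N6 and N1 are gone.

A solvent model enters by single points alone, on the geometries optimised in the gas phase; barriers are heights above the separated molecules; the level is B3LYP-D3(BJ)/def2-SVP throughout, and the kind of energy is electronic.

This step has a barrier of 5.7 kcal/mol in the gas phase and one of 10.9 kcal/mol in a conductor-like polarizable continuum model of acetonitrile; the shift with the change of medium is +5.2 kcal/mol.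

Across the 406 steps counted in this class, the median shift of the barrier is +3.6 kcal/mol; eight of ten lie between +1.4 kcal/mol and +5.9 kcal/mol; this step, itself counted, lies within that span.

When a further step of the class is taken up, the barrier in the conductor-like model of acetonitrile is estimated as the one in the gas phase plus 3.6 kcal/mol; the margin that goes with the estimate is 2.3 kcal/mol, the span's greatest distance from the median; no error of a continuum model is in that margin, only the spread of the shift; the margin of this class is larger than half of its median shift (2.3 kcal/mol against 3.6 kcal/mol): in eight of ten counted steps the barrier shifts the same way, by +1.4 kcal/mol at one end and +5.9 kcal/mol at the other.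

For the step at hand, 5.7 kcal/mol plus 3.6 kcal/mol gives 9.3 kcal/mol, beside 10.9 kcal/mol computed in the conductor-like model of acetonitrile; the gap, 1.6 kcal/mol, lies inside the margin; without the 3.6 kcal/mol of the rule the gap is 5.2 kcal/mol. With the geometries unchanged, a better level, ωB97M-V/def2-TZVP, gives this step a gas-phase barrier of 12.9 kcal/mol.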